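`CC(=O)N[c:1]1o[cH:6][cH:2][cH:5]1.C[N:4]=[O:7]`

Left side as drawn: C1 of the furan ring carries the acetamido group through its nitrogen and is also bonded to the ring oxygen, while N4 of nitrosomethane carries a methyl group and is double-bonded to O7: `CC(=O)N[c:1]1o[cH:6][cH:2][cH:5]1.C[N:4]=[O:7]>>CC(=O)N[C@@:1]12O[C@@H:6]([CH:2]=[CH:5]1)[O:7][N:4]2C`.

As drawn, from left to right, this step is a hetero-Diels-Alder reaction of a diene with a heterodienophile.

The diene runs C1-C5-C2-C6 inside the furan, and the ring oxygen links its two ends, C1 and C6. C5, C2 and C6 each carry one hydrogen. The heterodienophile is the N4-O7 double bond. The right side is one molecule, `CC(=O)N[C@@:1]12[CH:5]=[CH:2][C@@H:6]([O:7][N:4]1C)O2`, a bridged bicycle. Two bonds form, and they are the new ones on the product side: C1-N4 joins the acetamido-bearing carbon to the nitrogen of the nitroso group, and C6-O7 joins the hydrogen-bearing carbon to its oxygen. C1 has four neighbours in the product: the amide nitrogen, the ring oxygen, C5 and N4. C6 has the ring oxygen, C2, O7 and its hydrogen. No atom leaves a partner; what is gone are double bonds. C1-C5, C2-C6 and N4-O7 each drops to a single bond, and C5-C2 rises to a double bond. The ring oxygen bridges C1 and C6 across a new ring of C1, C5, C2, C6, O7 and N4.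

Only the level of the energy changes: the geometries are those of B3LYP-D3(BJ)/def2-SVP; by reaction energy is meant the difference between the separate, relaxed molecules of the two sides; the comparison is of electronic energies in the gas phase. From B3LYP-D3(BJ)/def2-SVP to B3LYP-D3(BJ)/def2-TZVP this step's reaction energy goes from -4.9 kcal/mol to -0.3 kcal/mol; that is a shift of +4.6 kcal/mol. For this class (648 counted steps), the same change of level shifts the reaction energy by +6.6 kcal/mol in the median, by +4.2 kcal/mol to +7.8 kcal/mol in eight of ten; this step, one of those counted, lies inside that span. With a further step of this class in hand, the reaction energy at B3LYP-D3(BJ)/def2-TZVP is estimated as the one at B3LYP-D3(BJ)/def2-SVP plus 6.6 kcal/mol, usually to within 2.4 kcal/mol, that span's farthest reach from its median; that margin is on the change of level alone. Worked on this step, -4.9 kcal/mol plus 6.6 kcal/mol makes 1.7 kcal/mol; at B3LYP-D3(BJ)/def2-TZVP the calculation gives -0.3 kcal/mol; 2.0 kcal/mol apart, inside the margin.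

How often such an estimate holds was counted on some computed cases of the class; for further cases it may hold less often.

On the same geometries the more reliable ωB97M-V/def2-TZVP gives this step a reaction energy of -8.8 kcal/mol.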